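Question: for the ring closure of `C/[CH:4]=[C:3](\N)O[C:6](C)=[O:7]` to `CC1OC2(C)OC12N`, how high is the barrier, and what does the choice of level do to that number?

Two bonds have to be made: C6-C3 forms and C4-O7 forms. Nothing is broken outright. In the drawn structures C3-C4 drops to a single bond, and C6-O7 drops to a single bond as well. With labels the step reads `C[C:6](O/[C:3](N)=[CH:4]/C)=[O:7]>>C[C:6]12O[C:3]1(N)[CH:4](C)[O:7]2`. In the reactant, C6 is the carbonyl carbon of the acetate group and O7 its carbonyl oxygen; C3 is the alkene carbon that bears the amino group and the ester oxygen, and C4 is the alkene carbon that bears the methyl group. The carbonyl group thus adds across the alkene within one molecule. C6 and C3 are already linked through the ester oxygen, so the product holds a three-membered ring made of these atoms, joined along C6-C3 to a second ring made of C6, C3, C4 and O7. At the saddle point the reacting atoms form a ring of four atoms.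

The saddle point and the minima on both sides of it were optimised at B3LYP-D3(BJ)/def2-SVP in the gas phase; the other levels are single points on those geometries. What is open is this: how high is the climb from the reactant minimum, and by how much does the value differ when another level is put on the same geometries?

As a convention, energies are given in electronic energy at B3LYP-D3(BJ)/def2-SVP in the gas phase, unless something else is named, and a barrier is counted from the minimum at the reactant end of the path.

The shift comes before the absolute values: going from B3LYP-D3(BJ)/def2-SVP to ωB97M-V/def2-TZVP//B3LYP-D3(BJ)/def2-SVP, in electronic energy in the gas phase, lowers the barrier, counted from the minimum at the reactant end of the path, by 2.5 kcal/mol.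

As for the barriers themselves, on the geometries optimised at B3LYP-D3(BJ)/def2-SVP, the saddle point's and those of the minima on both sides, the barrier in electronic energy above the minimum at the reactant end of the path in the gas phase comes to 82.1 kcal/mol at B3LYP-D3(BJ)/def2-SVP, 83.1 kcal/mol at B3LYP/def2-SVP and 79.6 kcal/mol at ωB97M-V/def2-TZVP.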